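The forecaster thought of two ketenes meeting. I write the step down as drawn: `CC(C)=[C:4]=[O:3].CC(C)[C:5](C)=[C:9]=O>>CC(C)=[C:4]1[O:3][C:9](=O)[C@:5]1(C)C(C)C`. The step drawn here, read from left to right, is a [2+2] cycloaddition of two ketenes to a 4-alkylidene beta-lactone (the diketene type). Partner A is `CC(C)=[C:4]=[O:3]`, which bears O3 and C4, and partner B is `C[C:5](=[C:9]=O)C(C)C`, which bears C5 and C9.

I read the drawing before anything else. C5 carries a methyl group and an isopropyl group. C4 carries a double bond to a carbon with two methyl groups. C9 ends up as the carbonyl carbon, and O3 ends up as the ring oxygen. The product holds a four-membered ring. Two bonds form, C5-C4 and C9-O3. C5-C9 drops to a single bond, and C4-O3 drops to a single bond. I commit to that map and go on.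

Now I follow the forecaster's reasoning. The forecaster reasoned that C5 should be electron rich and nucleophilic because of its two alkyl groups. It expected C4 to be the electrophilic site of partner A. The forecaster concluded that the approach of C5 to C4 should be the main event at the transition state. It expected C5-C4 to be well advanced at that point. C9-O3 should stay long because O3 would still be a ketene oxygen and C9 would still be close to its ketene form. The forecaster judged the transition state central overall, with one bond well on and the other barely begun. The forecaster reasoned that the cumulated systems would have to twist out of planarity. It expected the isopropyl group on C5 to add cost where it would meet the two methyl groups of partner A. It guessed one figure for the barrier above the complex.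

Now I open the calculation and start with the geometry. The calculation finds a single imaginary frequency of 223i cm-1. In that motion, C5-C4 makes up 53% of the stretching of the two forming bonds in the imaginary mode, and C9-O3 makes up 47% of the stretching of the two forming bonds in the imaginary mode.

I take the carbon-carbon contact now. The optimised structure has a C5-C4 distance of 1.73 Å at the transition state. The forecast of 2.05 Å for C5-C4 came out 0.32 Å too long.

I move to the contact at the oxygen. Here I read a C9-O3 distance of 2.49 Å. The forecast of 2.45 Å for C9-O3 came out 0.04 Å too short, which counts as a hit.

Where do the two contacts settle? The path ends with a C5-C4 distance of 1.53 Å at the product end of the path and a C9-O3 distance of 1.38 Å.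

Distances alone leave a question open: how far has each bond come? I need one convention for that. Charges are IAO charges and bond orders are Wiberg bond orders in the IAO basis. For the two new bonds I find a C5-C4 bond order of 0.64 at the transition state and a C9-O3 bond order of 0.11. The two bonds already present in the partners stand at a C5-C9 bond order of 1.21 and a C4-O3 bond order of 1.46. I turn these into progress. C5-C4 has made 66% of its change in bond order, and C9-O3 has made 10% of its change in bond order. The two forming bonds have made 38% of their change in bond order on average. The blind forecast that the transition state would be central does not hold: the saddle point is early. Along the path the bonds change in one stage.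

Energies come now, and I fix the convention for them. Energies are given in electronic energy at B3LYP-D3(BJ)/def2-SVP in the gas phase, unless something else is named, and a barrier is counted from the complex of the two partners. Over the whole step the calculation gives a reaction energy of -29.0 kcal/mol in electronic energy between the minima at the two ends of the path at B3LYP-D3(BJ)/def2-SVP in the gas phase.

How high is the climb? I collect three checks with other functionals. One gives a barrier in electronic energy above the complex of the two partners at M06-2X/6-311+G(d,p)//B3LYP-D3(BJ)/def2-SVP in the gas phase that comes to 26.4 kcal/mol. Another gives a barrier in electronic energy above the complex of the two partners at PBE0-D3(BJ)/def2-TZVP//B3LYP-D3(BJ)/def2-SVP in the gas phase that comes to 23.2 kcal/mol. The third gives a barrier in electronic energy above the complex of the two partners at ωB97X-D/def2-SVP//B3LYP-D3(BJ)/def2-SVP in the gas phase that comes to 27.1 kcal/mol. I settle on a barrier in electronic energy above the complex of the two partners at B3LYP-D3(BJ)/def2-SVP in the gas phase that comes to 26.5 kcal/mol. The blind forecast of 26.0 kcal/mol for the barrier in electronic energy above the complex of the two partners at B3LYP-D3(BJ)/def2-SVP in the gas phase came out 0.5 kcal/mol too low, which counts as a hit.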